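A: The forecaster had the structures and the bonds that change. The numbers of the calculation stayed hidden from it.

B: Then put the drawing on the board.

A: The step as drawn is `CC[S:4]([CH2:5][CH3:2])=[N:1]C(=O)c1ccccc1>>[CH2:2]=[CH2:5].CC[S:4][NH:1]C(=O)c1ccccc1`.

B: What class of step is that?

A: The step drawn here, read from left to right, is a syn elimination of a sulfilimine over five centres, the nitrogen taking the beta hydrogen, giving an alkene and a sulfenamide.

B: Read the atoms for me.

A: S4 carries two ethyl groups and a double bond to N1, and N1 carries a benzoyl group. In one ethyl group C5 is bonded to S4, and C2, the terminal carbon, carries H2. H2-N1 forms, H2-C2 breaks and C5-S4 breaks, while C2-C5 rises to a double bond and S4-N1 drops to a single bond. Ethylene leaves, and the sulfenamide keeps the other ethyl group on S4 and the former H2 on N1.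

B: What did the forecaster make of the barrier?

A: The forecaster reasoned that two things would set it. One would be how well the nitrogen lone pair could accept the proton. The other would be how willing the carbon-sulfur bond would be to let go of an unactivated primary carbon.

B: And the benzoyl group?

A: The forecaster argued that the benzoyl group would make N1 a poorer proton acceptor and would raise the barrier. The forecaster thought that conjugation in the sulfenamide and the release of ethylene would push the free-energy barrier the other way.

B: Where did that leave it?

A: The forecaster judged that these effects would balance. It expected a definite barrier from that balance.

B: And the geometry?

A: The forecaster pictured H2-N1 as still long at the transition state and C5-S4 as clearly stretched. It expected hydrogen transfer and carbon-sulfur cleavage to advance in step. That should give a central transition state.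

B: Now the calculation. How high is the climb?

A: What follows is free energy (harmonic, 1 M) at ωB97M-V/def2-TZVP on geometries from B3LYP-D3(BJ)/def2-SVP in the gas phase, with each barrier counted from the minimum at the reactant end of the path, wherever nothing else is named. For this elimination the calculation gives a 32.0 kcal/mol barrier at ωB97M-V/def2-TZVP//B3LYP-D3(BJ)/def2-SVP in the gas phase, in free energy (harmonic, 1 M), above the minimum at the reactant end of the path. The blind forecast of 29.0 kcal/mol for the barrier in free energy (harmonic, 1 M) above the minimum at the reactant end of the path at ωB97M-V/def2-TZVP//B3LYP-D3(BJ)/def2-SVP in the gas phase proved 3.0 kcal/mol too low.

B: And the far end of the step?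

A: There the path closes with a reaction energy of -4.2 kcal/mol at ωB97M-V/def2-TZVP//B3LYP-D3(BJ)/def2-SVP in the gas phase, in free energy (harmonic, 1 M), between the minima at the two ends of the path.

B: Take the bond to nitrogen next.

A: The optimised structures have H2-N1 at 1.02 Å at the product end of the path and H2-N1 at 1.39 Å at the transition state. The forecast of 1.35 Å for H2-N1 proved 0.04 Å too short, which counts as a hit.

B: And the bond to sulfur?

A: Here the optimised structures have C5-S4 at 1.85 Å at the reactant end of the path and C5-S4 at 2.41 Å at the transition state. For that distance, the forecast of 2.35 Å for C5-S4 proved 0.06 Å too short, which counts as a hit.

B: What about the carbon that gives up the hydrogen?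

A: That contact shows H2-C2 at 1.10 Å at the reactant end of the path and H2-C2 at 1.31 Å at the transition state.

B: What motion carries the molecule across the saddle?

A: The transition state has a single imaginary frequency of 1114i cm-1. H2-N1 makes up 53% of the stretching of the three forming and breaking bonds in the imaginary mode. H2-C2 makes up 46% of the stretching of the three forming and breaking bonds in the imaginary mode. C5-S4 makes up 0% of the stretching of the three forming and breaking bonds in the imaginary mode.

B: What measure do you use for the bonds themselves?

A: By bond order is meant the Wiberg bond order in the IAO basis, by charge the IAO charge, at B3LYP-D3(BJ)/def2-SVP. The three bonds drawn as changing show an H2-N1 bond order of 0.39 at the transition state, an H2-C2 bond order of 0.51 and a C5-S4 bond order of 0.44. Between the two carbons stands a C2-C5 bond order of 1.37.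

B: How does the charge sit on the heavy atoms?

A: On S4 the calculation has a charge of 0.86 e on S4 at the reactant end of the path and a charge of 0.51 e on S4 at the transition state. For N1 the pair is a charge of -0.69 e on N1 at the reactant end of the path and a charge of -0.56 e on N1 at the transition state. C5 carries a charge of -0.35 e on C5 at the reactant end of the path and a charge of -0.23 e on C5 at the transition state. C2 carries a charge of -0.39 e on C2 at the reactant end of the path and a charge of -0.42 e on C2 at the transition state.

B: How does the path run, and how far has each bond come at the top?

A: The path runs in one stage, and along the path H2-C2 and H2-N1 change together. H2-C2 and H2-N1 are about equally far along at the transition state. H2-N1 has covered 44% of the way to its product bond order at the transition state. H2-C2 has covered 47% of the way to its product bond order. C5-S4 has covered 51% of the way to its product bond order. The three forming and breaking bonds have made 47% of their change in bond order on average, with a synchronicity of 0.96 at the transition state.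

B: And the look of the transition state?

A: The blind forecast that the transition state would be central holds: this is a central transition state.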